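At the reactant end of the path, two species lie side by side with every bond still as drawn. One is the acetate ion `C[C:3](=O)[O-:5]`, whose formal negative charge is written on O5, an oxygen attached to the carboxyl carbon C3. The other is the bromide `C1CC1[CH2:6][Br:2]`, in which the methylene carbon C6 carries Br2 and is attached to a three-membered carbocycle. The products are the ester `C[C:3](=O)[O:5][CH2:6]C1CC1` and the free bromide ion `[Br-:2]`. Reading one side against the other, the bookkeeping is brief. O5-C6 forms. C6-Br2 breaks. The three-membered ring appears unchanged on both sides of the arrow, as does the methyl group of the acetate.

The drawn structures say which bonds change; they are silent on everything that concerns the route between them. Three questions therefore remain open for this case. Do the two bond changes at C6 proceed side by side, or one after the other? Where along the route does the transition state lie? And how high is the climb to it?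

A word on conventions is needed ahead of any quantity. Throughout, bond orders are Wiberg bond orders in the IAO basis. As for the energies, barriers are counted from the complex of the two partners; the geometries were optimised in that medium too; unless something else is named they are given in electronic energy, in a conductor-like polarizable continuum model of acetonitrile, at B3LYP-D3(BJ)/ma-def2-SVP (with p functions on hydrogen).

The question of sequence can be taken up directly, and here the calculation is explicit: along the path O5-C6 lags behind C6-Br2. On the number of stages, the path runs in one stage.

The position of the saddle point comes next. In the computed profile, the transition state lies at 42% of the stretch of the path in which the bonds change. The climb to it comes out as a barrier of 10.9 kcal/mol in electronic energy above the complex of the two partners at B3LYP-D3(BJ)/ma-def2-SVP (with p functions on hydrogen) in a conductor-like polarizable continuum model of acetonitrile. A single-point evaluation on the same geometries yields a barrier of 14.5 kcal/mol in electronic energy above the complex of the two partners at ωB97M-V/def2-TZVP//B3LYP-D3(BJ)/ma-def2-SVP (with p functions on hydrogen) in a conductor-like polarizable continuum model of acetonitrile. What is shown is thus a pair of values for one and the same geometry; which of them deserves greater trust is a matter that this case leaves open.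

It is instructive to look at C6 at a point just beyond the saddle, where both of its changing contacts can be inspected at once. The quantities of interest are the distance from C6 to the incoming oxygen, the distance from C6 to the departing bromine, and the bond order that belongs to each. There, at 51% of the stretch of the path in which the bonds change the electronic energy at B3LYP-D3(BJ)/ma-def2-SVP (with p functions on hydrogen) in a conductor-like polarizable continuum model of acetonitrile is 10.4 kcal/mol above the complex of the two partners, with O5-C6 at 2.23 Å (bond order 0.27), C6-Br2 at 2.66 Å (0.32).

What remains is the product end of the stretch. The things to inspect there are again the two contacts at C6, now with the question of what is left between carbon and bromine and of how much bond order the ester linkage has acquired, along with the position of the energy relative to the starting complex. In the optimised path, at 100% of that stretch the energy is -12.2 kcal/mol, with O5-C6 at 1.55 Å (bond order 0.82), C6-Br2 at 3.13 Å (0.03).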